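`c1ccc(/[CH:7]=[CH:9]/[CH2:1][O:5][C:6]#[N:3])nc1`

Bond N3-C7 has to be made and bond O5-C1 has to be broken in `c1ccc(/[CH:7]=[CH:9]/[CH2:1][O:5][C:6]#[N:3])nc1>>c1ccc([C@H:7]([N:3]=[C:6]=[O:5])[CH:9]=[CH2:1])nc1`. The step drawn here, read from left to right, is a [3,3]-sigmatropic rearrangement of an allylic cyanate or thiocyanate to an isocyanate or isothiocyanate. The reactant, `[N:3]#[C:6][O:5][CH2:1]/[CH:9]=[CH:7]/c1ccccn1`, is an allylic cyanate. Its chain of six atoms runs from N3 through C6, O5, C1 and C9 to C7. C6 carries a triple bond to N3 and a single bond to O5. C1 is a methylene carbon bonded to O5 and C9. C9 bears one hydrogen and is joined to C7 by a double bond, drawn trans. C7 bears one hydrogen and a pyridine ring, attached through the ring carbon next to the ring nitrogen. The product, `[CH2:1]=[CH:9][C@@H:7]([N:3]=[C:6]=[O:5])c1ccccn1`, is an allylic isocyanate. In it, N3 is bonded to C7, and C6 stands between N3 and O5 with a double bond to each: N3-C6 is a double bond there, and C6-O5 rises to a double bond. C7-C9 drops to a single bond and C1-C9 rises to a double bond, which makes C1 the methylene end of a vinyl group on C7. C7 carries four different groups, namely hydrogen, the pyridine ring, the isocyanate group through N3 and the vinyl group, and is drawn with one configuration. Reaction energies are differences between the reactant and the product, each at its lowest located minimum; the comparison is of electronic energies in the gas phase; both levels are run on one set of geometries, from B3LYP-D3(BJ)/def2-SVP. This step's reaction energy is -26.5 kcal/mol at B3LYP-D3(BJ)/def2-SVP and -24.2 kcal/mol at ωB97M-V/def2-TZVP; the shift is +2.3 kcal/mol. Within the class, over 378 counted steps, the median shift is +5.6 kcal/mol, with eight of ten between +2.3 kcal/mol and +8.8 kcal/mol; this step, one of those counted, lies at the lower end of that span. For a further step in this class, the reaction energy at ωB97M-V/def2-TZVP is estimated as the one at B3LYP-D3(BJ)/def2-SVP plus 5.6 kcal/mol, with a margin of 3.3 kcal/mol, as far as that span reaches from the median; such a margin covers the move from one level to the other and says nothing of the error left at the second. For this step the rule yields -26.5 kcal/mol plus 5.6 kcal/mol, that is -20.9 kcal/mol; at ωB97M-V/def2-TZVP the calculation gives -24.2 kcal/mol, 3.3 kcal/mol away, inside the margin.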